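Which bonds form and which break? `C[C:6]1([C:7](N)(N)[CH3:11])[N:1]=[N:10]1>>C[C:6]1=[N:10][NH:1]1.N[C:7](N)=[CH2:11]` is the first reaction. I take the list bond by bond. N1-H11 forms. C11-H11 breaks. C6-C7 breaks. One new bond, two broken ones. H11 is the atom that travels. It leaves the methyl carbon C11 and ends on the ring nitrogen N1.

Now the molecule itself. The reactant is `C[C:6]1([C:7](N)(N)[CH3:11])[N:1]=[N:10]1`. It carries a three-membered ring made of one carbon and two nitrogens. The ring atoms are C6, N1 and N10, and the two nitrogens are drawn with a double bond between them. C6 bears a methyl group and the side chain. The side chain starts at C7. C7 holds two amino groups, the methyl carbon C11 and the link to C6. I commit to that picture: four single bonds at C7. I count the bonds to hydrogen while I am here. Three in each methyl group, two in each amino group. Ten.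

Three bonds change their order in the drawing. C7-C11 rises to a double bond. C6-N10 rises to a double bond. N1-N10 drops to a single bond.

What is there at the end? Two molecules. The ring is still closed in `C[C:6]1=[N:10][NH:1]1`. Its double bond now lies between C6 and N10, and N1 bears the former H11. The methyl group on C6 is untouched. The other product is `N[C:7](N)=[CH2:11]`. It has C7 with both amino groups and a double bond to the methylene end C11. The ring and the side chain have parted.

`[H]/N=[C:14](/C)[CH:2](O)[C:12](=[O:8])[NH2:5]>>O[CH:2]=[C:12]=[O:8].[H]/N=[C:14](/C)[NH2:5]` is the second reaction. Same routine. C14-N5 forms. C2-C14 breaks. C12-N5 breaks. Again one new bond and two broken ones.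

The reactant is `[H]/N=[C:14](/C)[CH:2](O)[C:12](=[O:8])[NH2:5]`. It is an open chain. C2 stands in the middle. It bears one hydrogen, a hydroxyl group, and two carbon neighbours, C14 and C12. C14 is an imine carbon: doubly bonded to a nitrogen that bears one hydrogen, and it holds a methyl group. C12 is the carbon of a primary amide: doubly bonded to O8, singly bonded to the amino nitrogen N5. I count the bonds to hydrogen again. One on the imine nitrogen, three in the methyl group, one on the middle carbon, one in the hydroxyl group, two in the amino group. Eight.

Here the amino group is what travels. N5 lets go of C12 and takes hold of C14, with both its hydrogens still on it. C14 in turn lets go of C2. C2-C12 rises to a double bond. C12 is drawn doubly bonded to O8 on both sides of the arrow. The bonds that form and break run through C14, C2, C12 and N5, four atoms that close a ring, and O8 stands outside it.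

The end of it is two molecules again. In `O[CH:2]=[C:12]=[O:8]` the atoms C2, C12 and O8 stand in a row joined by two double bonds, and C2 keeps its hydrogen and its hydroxyl group. In `[H]/N=[C:14](/C)[NH2:5]` C14 has the imine nitrogen, the methyl group and N5.

Where are the two alike? Each cuts a carbon-carbon single bond. Each turns a neighbouring carbon-carbon single bond into a double bond. Each makes its new bond to a nitrogen. Each list has one bond that forms and two that break. Where do they part? One reactant has a ring of carbon and nitrogen, the other is a chain. Oxygen appears in the chain alone. One passes on a single hydrogen atom, the other a whole amino group. In the chain every hydrogen stays on the atom that held it.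

Read off the two drawings, in the first reaction a hydrogen is among the atoms whose bonds form or break, in the second reaction none is; both start from one molecule and end as more than one.

Each barrier is counted from the minimum at the reactant end of the path; all stand at ωB97M-V/def2-TZVP on geometries from B3LYP-D3(BJ)/def2-SVP in the gas phase. Temperature 298.15 K; zero-point and thermal terms from a frequency calculation at B3LYP-D3(BJ)/def2-SVP. The barrier of the first reaction, kind by kind, in kcal/mol: 77.8 (electronic energy), 73.9 (with zero-point energy), 73.9 (enthalpy), 73.8 (free energy, harmonic, 1 atm), 73.7 (free energy, low modes after Grimme, 1 M). For the second reaction, in kcal/mol: 82.6 in electronic energy, 80.2 with zero-point energy, 80.2 as an enthalpy, 80.7 as a free energy (harmonic, 1 atm), 80.4 as a free energy (low modes after Grimme, 1 M). From 1 atm to 1 M neither free-energy barrier moves: in each reaction one species becomes one saddle point. Apart from the standard state, the last step moves the first reaction's barrier by -0.1 and the second's by -0.3 kcal/mol: the low modes' treatment after Grimme.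

With the ring compound beside the open chain, in electronic energy the second reaction's barrier is the higher by 4.8 kcal/mol, in free energy (low modes after Grimme, 1 M) by 6.7 kcal/mol: the gap has grown by 1.9 kcal/mol. One hydrogen travels in the ring compound and an amino group in the chain, and with zero-point energy the first reaction's barrier changes by -3.9 and the second reaction's by -2.4 kcal/mol: the lower step, by 1.5 kcal/mol, is the first reaction's. I go back to my counts of bonds to hydrogen, methyl, amino, hydroxyl and imine groups alike: the first reaction has ten modes above 2,500 cm-1 in the reactant and nine at the saddle point; the second has eight and eight; in both the first count equals the number of bonds to hydrogen atoms; in the first reaction one bond to hydrogen breaks, C11-H11, and one such mode is missing at the saddle point; in the second reaction none breaks and none is missing. C11-H11 breaks and N1-H11 forms in the ring compound, and of the two zero-point steps the modes above 2,500 cm-1 give -4.1 in the first reaction and +0.5 kcal/mol in the second, 4.6 kcal/mol apart, the lower in the first reaction; all other modes together give +0.2 in the first and -2.9 kcal/mol in the second. For my pair, a hydrogen shift next to an amino shift, in this pair, as in 78 of 100 of its kind, the lower zero-point step is that of the reaction with a hydrogen among the atoms whose bonds form or break. The modes above 2,500 cm-1 are the stretches of the bonds to hydrogen; in the first reaction the hydrogen whose bond breaks has no such stretch at the saddle point, and that stretch's zero-point energy comes off the barrier. The ring compound hands a hydrogen from a methyl carbon to a ring nitrogen, and the first reaction's zero-point step, -3.9 kcal/mol, lies between the first and the last tenth of the 624 reactions from one molecule, where a hydrogen goes from carbon to nitrogen: median -3.9, first and last tenth -4.9 and -3.1 kcal/mol. In the open chain the amino group changes carbons across four atoms, and the second reaction's zero-point step, -2.4 kcal/mol, lies between the first and the last tenth of the 2,894 reactions from one molecule with no hydrogen among the atoms whose bonds form or break, whose changing bonds close a ring of four: median -1.9, first and last tenth -3.3 and -0.8 kcal/mol.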